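How high is the barrier of this step, and what does its transition state look like?

Begin with what the forecaster could see: the reaction as drawn, `FC(F)[CH2:9][OH:3].FC(F)C[CH:8]=[O:1]>>FC(F)[CH:9]=[O:3].FC(F)C[CH2:8][OH:1]`, the bonds that change, the level and the medium, and no number of the calculation. As drawn, from left to right, this step is an uncatalysed transfer of two hydrogens from an alcohol to a carbonyl group. Partner A is `[OH:3][CH2:9]C(F)F`, which bears O3, H9, H3 and C9, and partner B is `[O:1]=[CH:8]CC(F)F`, which bears O1 and C8.

Read the drawing from C9. It carries H9, the hydroxyl oxygen O3 and a difluoromethyl group, and H3 sits on O3. C8 is the carbonyl carbon, double-bonded to O1, and a methylene carbon stands between C8 and its difluoromethyl group. H9 has to go from C9 to C8, and H3 from O3 to O1. So H9-C8 and H3-O1 form, while H9-C9 and O3-H3 break. C9-O3 rises to a double bond, and C8-O1 drops to a single bond.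

The forecaster pictured H9 moving as a hydride and H3 as a proton. It reasoned that the transfer would be costly in the gas phase with no metal or acid to polarize the carbonyl group. The forecaster thought the group on C9 would resist positive character at C9 as H9 leaves, and that the group beyond C8 would help only a little. The forecaster argued that fluorines next to the new carbonyl group would cost energy, so the step should be mildly uphill. It reasoned that a costly uphill transfer should pass the midpoint before reaching its transition state. The forecaster expected a late transition state, with H9-C9 stretched past the midpoint of the transfer and with H3 largely arrived at O1. It also guessed a figure for the barrier and a length each for H9-C9 and H3-O1.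

Now to the calculation. It locates a saddle point with a single imaginary frequency of 1464i cm-1. The path has a single stage.

Take the carbon-hydrogen bond at C9 to begin with. The optimised structures have H9-C9 at 1.10 Å at the reactant end of the path and H9-C9 at 1.34 Å at the transition state. The forecast of 1.40 Å for H9-C9 proved 0.06 Å too long, which counts as a hit.

On the oxygen side, the computed path offers H3-O1 at 0.97 Å at the product end of the path and H3-O1 at 1.16 Å at the transition state. The forecast of 1.12 Å for H3-O1 proved 0.04 Å too short, which counts as a hit. The other two bonds complete the geometry, with H9-C8 at 1.35 Å and O3-H3 at 1.22 Å.

What does reaching this geometry cost? Energies are given in electronic energy at B3LYP-D3(BJ)/def2-TZVP//B3LYP-D3(BJ)/def2-SVP in the gas phase and a barrier is counted from the complex of the two partners, unless something else is named. Partner by partner, the electronic distortion energy of partner B at B3LYP-D3(BJ)/def2-SVP in the gas phase, 15.6 kcal/mol, is smaller than that of partner A, 52.0 kcal/mol. Set against that stands an electronic interaction energy of -47.3 kcal/mol between the two distorted partners at the transition state at B3LYP-D3(BJ)/def2-SVP in the gas phase. Turning to the height of the step, the barrier in electronic energy above the complex of the two partners in the gas phase, always with the saddle point and the minima on both sides as optimised at B3LYP-D3(BJ)/def2-SVP, comes to 32.0 kcal/mol at B3LYP-D3(BJ)/def2-SVP, 35.9 kcal/mol at B3LYP/6-31G(d), 38.1 kcal/mol at M06-2X/6-311+G(d,p), 37.5 kcal/mol at ωB97X-D/6-311+G(d,p) and 34.3 kcal/mol at B3LYP-D3(BJ)/def2-TZVP. The blind forecast of 43.0 kcal/mol for the barrier in electronic energy above the complex of the two partners at B3LYP-D3(BJ)/def2-TZVP//B3LYP-D3(BJ)/def2-SVP in the gas phase proved 8.7 kcal/mol too high.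

Next, the electrons. By bond order is meant the Wiberg bond order in the IAO basis, by charge the IAO charge, at B3LYP-D3(BJ)/def2-SVP. Between the frontier orbitals, the gap from the HOMO of partner A to the LUMO of partner B at B3LYP-D3(BJ)/def2-SVP, 6.7 eV, is smaller than the gap from the HOMO of partner B to the LUMO of partner A at B3LYP-D3(BJ)/def2-SVP, 9.0 eV. As for charge, partner A has given up 0.19 e of charge at the transition state, and partner B has taken up 0.19 e of charge at the transition state.

And the bonds themselves? The bond order of H9-C8 at the transition state, 0.46, and that of H3-O1, 0.47, are about the same, and the bond order of H9-C9 at the transition state, 0.46, is larger than that of O3-H3, 0.40. The four forming and breaking bonds have made 51% of their change in bond order on average at the transition state, with a synchronicity of 0.97 at the transition state. The blind forecast that the transition state would be late does not hold: this is a central transition state.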